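The first thing a forecaster would ask of `C[C:5]1=[N+:1]([O-:2])CCC1.C[C:3](C)=[CH2:7]>>C[C@@:5]12CCC[N:1]1[O:2][C:3](C)(C)[CH2:7]2` is which atom of one molecule should meet which atom of the other. As drawn, from left to right, this step is a 1,3-dipolar cycloaddition of a nitrone to an alkene. Partner A is `C[C:5]1=[N+:1]([O-:2])CCC1`, which bears N1, O2 and C5, and partner B is `[CH2:7]=[C:3](C)C`, which bears C3 and C7. Two bonds form, C5-C7 and O2-C3. C5-N1 drops to a single bond, and C7-C3 drops to a single bond. In partner A, C5 carries a methyl group and stands next to N1, which also bears O2. In partner B, C3 carries two methyl groups and C7 is a methylene end. The drawn product holds two five-membered rings that share one bond.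

The forecaster reasoned that the methylene end of the alkene would be its nucleophilic end. It reasoned that C5 would be the electrophilic end of the dipole. The forecaster expected C5-C7 to develop first and to stand noticeably shorter at the transition state. O2 would have to approach a carbon flanked by two methyl groups, and C5 would bring a methyl group of its own while sitting in a ring. The forecaster concluded that O2-C3 should lag and stay long, which would give a distinctly asynchronous geometry. For the barrier, the forecaster judged that the methyl groups on C5 and C3 would make both reacting carbons hard to reach. It expected both quaternary centres to be built in this one step, so the barrier should stand above that of a simple terminal alkene. The forecaster reasoned that both forming bonds would still be long at the transition state, and that both partners would be only mildly pyramidalised. It concluded that the transition state should lie early on the path.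

In the calculation, the path has a single stage. The opening question at the saddle point is the distance across the carbon-carbon contact. The optimised structure has C5-C7 measuring 2.14 Å at the transition state. The forecast of 2.15 Å for C5-C7 proved 0.01 Å too long, which counts as a hit. The carbon-oxygen contact comes next, in the same structure. The geometry also has O2-C3 measuring 2.12 Å. The forecast of 2.40 Å for O2-C3 proved 0.28 Å too long. The finished ring has C5-C7 measuring 1.56 Å at the product end of the path and O2-C3 measuring 1.46 Å.

Distances are one measure of the saddle point, and bond orders are another. The bond orders are of Wiberg's kind, in the IAO basis and the charges are IAO charges, at B3LYP-D3(BJ)/def2-SVP. The two forming bonds show a C5-C7 bond order of 0.42 at the transition state and an O2-C3 bond order of 0.33. The two bonds drawn double in the reactants show a C5-N1 bond order of 1.28 and a C7-C3 bond order of 1.46. In terms of progress, C5-C7 has made 44% of its change in bond order, and O2-C3 has made 37% of its change in bond order. On average the two forming bonds stand at 40% of their change in bond order, with a synchronicity of 0.92 at the transition state. The blind forecast that the transition state would be early does not hold: the transition state is central.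

The frontier orbitals of the separate molecules come next. Partner A has the HOMO of partner A at -5.5 eV at B3LYP-D3(BJ)/def2-SVP and the LUMO of partner A at -0.2 eV at B3LYP-D3(BJ)/def2-SVP. Partner B has the HOMO of partner B at -6.7 eV at B3LYP-D3(BJ)/def2-SVP and the LUMO of partner B at 0.5 eV at B3LYP-D3(BJ)/def2-SVP. The gap from the HOMO of partner B to the LUMO of partner A at B3LYP-D3(BJ)/def2-SVP, 6.5 eV, is larger than the gap from the HOMO of partner A to the LUMO of partner B at B3LYP-D3(BJ)/def2-SVP, 6.0 eV.

With the geometry and the orbitals in hand, the energies remain. Unless something else is named, an energy here is an electronic energy at PBE0-D3(BJ)/def2-TZVP on geometries from B3LYP-D3(BJ)/def2-SVP in the gas phase and a barrier is counted from the complex of the two partners. The step as a whole comes to a -18.4 kcal/mol reaction energy in electronic energy between the minima at the two ends of the path at PBE0-D3(BJ)/def2-TZVP//B3LYP-D3(BJ)/def2-SVP in the gas phase. The energy of the saddle point can be split into the price of bending each molecule and the attraction between the bent molecules. In that split, the 19.2 kcal/mol of electronic energy to distort partner A, the 11.2 kcal/mol of electronic energy to distort partner B and the electronic interaction energy of -19.9 kcal/mol between them add up to the barrier of 10.5 kcal/mol in electronic energy above the separated molecules at B3LYP-D3(BJ)/def2-SVP in the gas phase. For the step itself, the calculation returns a 21.1 kcal/mol barrier in electronic energy above the complex of the two partners at PBE0-D3(BJ)/def2-TZVP//B3LYP-D3(BJ)/def2-SVP in the gas phase. The blind forecast of 15.0 kcal/mol for the barrier in electronic energy above the complex of the two partners at PBE0-D3(BJ)/def2-TZVP//B3LYP-D3(BJ)/def2-SVP in the gas phase proved 6.1 kcal/mol too low.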